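The bonds that have to be made and broken are read off the labelled reaction `CC(N)[C:3](C[CH:9]=[O:6])([OH:8])[CH3:7]>>CC(N)[C:3](C[CH:9]([OH:6])[CH3:7])=[O:8]`. The class of this step gathers steps that start from one molecule, drawn from two public data sets and recomputed alike, in each of which, as here, a carbon-carbon bond forms, a hydrogen-oxygen bond forms, a carbon-carbon bond breaks, a hydrogen-oxygen bond breaks, a carbon-oxygen single bond becomes a double bond and a carbon-oxygen double bond becomes a single bond. In the steps of one class the same bonds change and the same ones share an atom; the members have at most 10 non-hydrogen atoms. The reactant is an open-chain hydroxy aldehyde. C3 is a tertiary alcohol carbon: it carries the hydroxyl oxygen O8, with H8 on it, the methyl carbon C7, a methylene group, and a carbon that bears an amino group and a methyl group of its own. The methylene group joins C3 to the aldehyde carbon C9, which carries one hydrogen and the doubly bonded O6. Two bonds form: C9-C7, which gives the aldehyde carbon the methyl group of C3, and O6-H8, which gives the aldehyde oxygen the hydrogen of the hydroxyl group. Two bonds break: C7-C3 and O8-H8. C3-O8 rises to a double bond and C9-O6 drops to a single bond. At the saddle point the reacting atoms C3, C7, C9, O6, H8 and O8 form a ring of six atoms. The product is an open-chain hydroxy ketone: C3 is now a ketone carbon bearing O8, and C9 is a secondary alcohol carbon bearing C7, the hydroxyl group of O6 and the former H8, and one hydrogen. Both barriers are electronic energies in the gas phase, counted from the minimum at the reactant end of the path, on geometries from B3LYP-D3(BJ)/def2-SVP. Between M06-2X/def2-TZVP and ωB97M-V/def2-TZVP this step's barrier moves by +0.3 kcal/mol: from 68.6 kcal/mol to 68.9 kcal/mol. Eight of ten of the 178 steps of its class computed alike show a move between -0.5 kcal/mol and +2.2 kcal/mol, with a median of +0.4 kcal/mol: this step lies inside that span. In the median the class hardly moves, by +0.4 kcal/mol: what matters is the allowance; for a next step computed alike expect the barrier at ωB97M-V/def2-TZVP within 1.8 kcal/mol of its barrier at M06-2X/def2-TZVP plus the class's median: in the class itself that held for eight of ten or more of the steps. If nothing is added, this step's barrier at M06-2X/def2-TZVP is 0.3 kcal/mol off the one at ωB97M-V/def2-TZVP; the class's median added gives a sum of 69.0 kcal/mol, 0.1 kcal/mol away: within the allowance. This step is one of the 178 steps counted.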